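The bonds to make and break can be read off `C=[C:6]([O:7]C)/[C:3](N)=[CH:4]\C>>C=[C:6]=[C:3](N)[CH:4](C)[O:7]C`: C4-O7 forms and C6-O7 breaks. In this step, as in every member of its class, a carbon-oxygen bond forms, a carbon-oxygen bond breaks, a carbon-carbon single bond becomes a double bond and a carbon-carbon double bond becomes a single bond; the members are steps that start from one molecule, all from two public data sets and recomputed here. The sorting looks at the changing bonds and at which of them share an atom, at nothing beyond in the molecule; the members hold up to 10 non-hydrogen atoms.

What sits at the reacting atoms? The reactant is an open-chain conjugated diene. A methylene end is double-bonded to C6, C6 is single-bonded to C3, and C3 is double-bonded to C4. C6 bears the methoxy group through O7, and C3 bears the amino group, so these two groups stand on neighbouring carbons. C4 carries one hydrogen and a methyl group.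

Where does the methoxy group go? O7 passes from C6 to C4, the next carbon but one along the chain. At the saddle point the reacting atoms O7, C6, C3 and C4 form a ring of four atoms.

What happens in the carbon chain? C3-C4 drops to a single bond, and C6-C3 rises to a double bond.

What is new in the product? C6 now has a double bond on each side, to the methylene carbon and to C3, which makes an allene with the amino group at C3. C4 is now a saturated carbon bearing four different groups: the methoxy group, the methyl group, a hydrogen and the allene chain.

Gas phase, electronic energies, barriers from the minimum at the reactant end of the path; the geometries come from B3LYP-D3(BJ)/def2-SVP.

Between M06-2X/def2-TZVP and ωB97M-V/def2-TZVP this step's barrier moves by -2.9 kcal/mol: from 82.2 kcal/mol to 79.3 kcal/mol. For that change the class's median is -3.6 kcal/mol over 302 steps computed alike; eight of ten lie between -4.7 kcal/mol and -2.9 kcal/mol; this step lies at the upper edge of that span. What carries over to a next step computed alike is the barrier at M06-2X/def2-TZVP plus the class's median, with an allowance of 1.1 kcal/mol, as an estimate of the barrier at ωB97M-V/def2-TZVP: the sum lay that near in eight of ten or more of the steps counted. For this step the sum of 82.2 kcal/mol and the median is 78.6 kcal/mol; the barrier at ωB97M-V/def2-TZVP is 79.3 kcal/mol, 0.7 kcal/mol away, within the allowance; without the median the distance is 2.9 kcal/mol. This step is itself among the 302 steps counted.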